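In `C=CC[N+:5](=[CH2:3])[O-:2]` the nitrogen N5 bears an allyl group, a formal positive charge, the negatively charged oxygen O2 and a double bond to the unsubstituted methylene carbon C3. In `C=CC[CH:9]=[CH2:6]` the reacting double bond joins the terminal methylene carbon C6 to C9, and C9 carries an allyl group of its own. Each molecule thus holds one further terminal double bond, which appears unchanged in the product `C=CC[N:5]1[CH2:3][CH2:6][C@H:9](CC=C)[O:2]1`. Two new bonds are needed to reach that product. C3-C6 forms between the two methylene carbons, and O2-C9 forms between the oxygen and the substituted alkene carbon. In the same step C3-N5 drops to a single bond and C6-C9 drops to a single bond, so the formal charges on N5 and O2 vanish. The product ring as drawn has five members, with the allyl-bearing carbon next to the oxygen. At the saddle point the reacting atoms form a ring of five atoms, and its shape is endo. The saddle point and the minima on both sides were optimised at B3LYP-D3(BJ)/def2-SVP in the gas phase; the other two levels enter as single points on these structures. How high is the barrier of this step, and by how much does the number differ when the level is exchanged? A convention comes in front of any energy: energies are given in electronic energy at B3LYP-D3(BJ)/def2-SVP in the gas phase, unless something else is named, and a barrier is counted from the separated molecules. The shifts are taken with the split-valence basis set ahead of the triple-zeta one. For the former, set against B3LYP-D3(BJ)/def2-SVP, B3LYP-D3(BJ)/6-31G(d)//B3LYP-D3(BJ)/def2-SVP moves the barrier, counted from the separated molecules, by 0.6 kcal/mol, which counts as about the same, both in electronic energy in the gas phase. For the latter, set against B3LYP-D3(BJ)/def2-SVP, B3LYP-D3(BJ)/def2-TZVP//B3LYP-D3(BJ)/def2-SVP raises the barrier, counted from the separated molecules, by 4.8 kcal/mol, both in electronic energy in the gas phase. The barriers themselves stand in the same order of levels: with the saddle point and the minima on both sides kept as optimised at B3LYP-D3(BJ)/def2-SVP, the barrier in electronic energy above the separated molecules in the gas phase comes to 7.1 kcal/mol at B3LYP-D3(BJ)/def2-SVP, 6.6 kcal/mol at B3LYP-D3(BJ)/6-31G(d) and 11.9 kcal/mol at B3LYP-D3(BJ)/def2-TZVP.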